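Start with what you can read off the drawing, the groups on and next to the reacting atoms: `FC(F)(F)[C:9]#[N+:8][S-:1].CO[C@@H](C)[CH:7]=[O:5]>>CO[C@@H](C)[C@@H:7]1[C:9](C(F)(F)F)=[N:8][S:1][O:5]1`. As drawn, from left to right, this step is a 1,3-dipolar cycloaddition of a nitrile sulfide to a carbonyl group. This way round is one of two ways in which these two partners could add; calculation alone does not settle which way such partners take in an experiment. What does the nitrile sulfide hold? C9 carries a trifluoromethyl group and is triple-bonded to N8, which bears a formal positive charge, while S1, at the end of the chain, bears a formal negative charge. And the other molecule? It is an aldehyde: C7 carries one hydrogen and is double-bonded to O5, and the carbon next to C7 is a stereocentre with a methoxy group and a methyl group on it. Which atoms meet? You can read that off the product. C9-C7 forms, joining the nitrile carbon to the carbonyl carbon, and S1-O5 forms at the other end of the dipole. C7-O5 drops to a single bond, and C9-N8 is a double bond in the product. The new ring has five members, C7, C9, N8, S1 and O5, and the drawing of the product carries no formal charges. C7 is now drawn as a stereocentre. As its zero a barrier has the separated molecules; all barriers rest on electronic energies from B3LYP-D3(BJ)/def2-SVP; every structure stays as optimised in the gas phase; a solvent model changes the energy alone. The barrier of this step is 5.3 kcal/mol in the gas phase, 7.5 kcal/mol in a conductor-like polarizable continuum model of acetonitrile, and the shift is +2.2 kcal/mol. With 49 steps of this class counted, the shift of the barrier has +3.8 kcal/mol as its median and +2.1 kcal/mol to +5.4 kcal/mol as the span of eight in ten; this step is not one of the counted; it lies within that span; like most steps that carry a note of their own, this step was left out of the count. For a further step that belongs to this class, the class's rule gives that step's barrier in the conductor-like model of acetonitrile as the one in the gas phase plus 3.8 kcal/mol, in most cases within 1.7 kcal/mol (so far does the span reach from its median); such a margin leaves the continuum model's own error aside. Taking this step as the case, 5.3 kcal/mol plus 3.8 kcal/mol is 9.1 kcal/mol; in the conductor-like model of acetonitrile the calculation finds 7.5 kcal/mol; the gap, 1.6 kcal/mol, lies inside the margin; with nothing added the gap would be 2.2 kcal/mol.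

How often such an estimate holds was counted on some computed cases of the class; for further cases it may hold less often.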